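Student: Which bonds change in `COc1cccc([C:4](=[O:7])/[CH:2]=[C:8](/C)[O:5][CH:1]=O)c1>>COc1cccc(/[C:4]([O:7][CH:1]=O)=[CH:2]/[C:8](C)=[O:5])c1`, and how far does the size of its barrier depend on the kind of calculation?

Tutor: O7-C1 has to form and O5-C1 has to break. As drawn, from left to right, this step is a 1,5-shift of an acyl group between the two oxygens of an enol ester of a 1,3-dicarbonyl compound. Let us go through the reactant slowly, from one end of its chain to the other. C4 is a ketone carbon, doubly bonded to O7, and it carries a benzene ring with a methoxy group meta to the point of attachment. C4 is singly bonded to C2, a carbon that bears one hydrogen. C2 is doubly bonded to C8, which carries a methyl group and is singly bonded to O5. O5 is bonded to C1, the carbon of a formyl group, and C1 bears one hydrogen and a doubly bonded oxygen of its own. This formyl group is the acyl group that shifts, and O7 and O5 are the two oxygens that exchange it. They are linked through the three carbons C4, C2 and C8. The benzene ring, the methoxy group and the methyl group take no part in any bond change. Along the chain, the bonding has to be rewritten as well. C4-C2 rises to a double bond and C2-C8 drops to a single bond. O7-C4 drops to a single bond and C8-O5 rises to a double bond. What is new in the product is the formyl group on O7, which now links C1 to C4, and a ketone at C8, with O5 as its oxygen.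

On geometries from B3LYP-D3(BJ)/def2-SVP throughout: electronic energies in the gas phase, with barriers from the reactant at its lowest located minimum. 10.9 kcal/mol at B3LYP/def2-SVP, 11.2 kcal/mol at B3LYP-D3(BJ)/def2-SVP: this step's barrier moves by +0.3 kcal/mol between the two. For that change the class's median is -0.1 kcal/mol over 160 steps computed alike; eight of ten lie between -1.7 kcal/mol and +0.3 kcal/mol; this step lies at the upper edge of that span. The class's median move, -0.1 kcal/mol, is small: what counts on a next step of this class computed alike is the allowance: the barrier at B3LYP/def2-SVP with the median added came within 1.6 kcal/mol of the barrier at B3LYP-D3(BJ)/def2-SVP in eight of ten or more of these steps. Held against this step: the sum, 10.8 kcal/mol, lies 0.4 kcal/mol from the barrier at B3LYP-D3(BJ)/def2-SVP, 11.2 kcal/mol: inside the allowance.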